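The forecaster could see the drawn structures and the bonds that change, and it could see no calculated number. The drawn step is `O1[C@@H](Cc2c(C1=O)c(ccc2)O)[C@H](CC(C)C)NC([C@H](O)[C@H]1OC(C[C@@H]1[N:1](CCC[CH2:9][Br:2])C)=O)=O>>O=C1c2c(cccc2C[C@@H]([C@H](CC(C)C)NC(=O)[C@@H]([C@@H]2[C@H](CC(=O)O2)[N+:1]2(C)CCC[CH2:9]2)O)O1)O.[Br-:2]`

What happens here is a displacement of bromide by an amine of the same chain, which closes a ring. In the reactant, N1 carries a methyl group, a carbon of the lactone ring and a chain of four carbons. C9 is the terminal carbon of that chain and carries Br2. N1-C9 forms and C9-Br2 breaks. In the product, N1 bears a formal positive charge inside a five-membered ring that includes C9, and bromide is a separate anion.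

The forecaster reasoned that a neutral molecule turning into a separated cation and anion would have only its own groups to steady the developing charge, and it expected that to push the barrier up. It judged that a five-membered closure should freeze only a few rotors and add little free energy. The forecaster thought the ring carbon on N1 and the nearby lactone group should make the nitrogen a slightly poorer nucleophile. The forecaster expected the hydroxyl group and the amide hydrogen to reach the departing bromide and ease its exit. From this balance the forecaster inferred a single figure for the barrier. The forecaster reasoned that much of the charge transfer should be complete at the saddle point. It expected C9-Br2 to be strongly stretched and N1-C9 to be fairly short, with the small ring adding its constraint.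

The source of coordinates and energies is a neural network potential, OrbMol v2. The scale is gas-phase free energy (Grimme's treatment of low modes, 1 atm and 298 K), from the starting minimum, if nothing else is said. For this ring closure the computation returns a barrier of 20.3 kcal/mol. The blind guess of 23.0 kcal/mol for the barrier lies 2.7 kcal/mol over the calculated value. The step as a whole comes with a -6.6 kcal/mol reaction energy, from the first minimum to the last, the products lying together as an ion pair. A single initial conformer stands behind the barrier.

Now the two bonds themselves. GFN2-xTB provided the bond orders, of Wiberg's kind. The two bonds in question carry N1-C9 with a bond order of 0.29 in the transition structure and C9-Br2 with a bond order of 0.57. The bond that breaks has two computed lengths to set side by side: C9-Br2 at 1.96 Å at the path's reactant end and C9-Br2 at 2.47 Å at the transition state. The guess of 2.60 Å for C9-Br2 is 0.13 Å longer than the calculated value. The new bond has its own pair of computed lengths, N1-C9 at 1.51 Å in the path's last minimum and N1-C9 at 2.09 Å in the transition state. The forecast of 2.05 Å for N1-C9 is 0.04 Å shorter than the calculated value. The potential imitates ωB97M-V with def2-TZVPD.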